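`CCOC(=O)[C:10]1=[CH:5][CH2:3][S:4](=O)(=O)[CH2:9][CH:1]=[C:2]1C`

We start at S4, which carries two oxygens and stands between two methylene carbons, C3 and C9. Next to C3 comes C5, double-bonded to C10, and C10 bears the ester group. Next to C9 comes C1, double-bonded to C2, and C2 bears a methyl group. A single bond joins C2 to C10 and closes the seven-membered ring. Here is the step as we draw it: `CCOC(=O)[C:10]1=[CH:5][CH2:3][S:4](=O)(=O)[CH2:9][CH:1]=[C:2]1C>>CCOC(=O)/[C:10]([CH:5]=[CH2:3])=[C:2](\C)[CH:1]=[CH2:9].O=[S:4]=O`.

Two bonds break, C3-S4 and C9-S4, and the ring opens. In the drawing C3-C5 rises to a double bond, C10-C2 rises to a double bond and C1-C9 rises to a double bond, while C5-C10 drops to a single bond and C2-C1 drops to a single bond. The step drawn here, read from left to right, is a cheletropic loss of sulfur dioxide from a 2,7-dihydrothiepine 1,1-dioxide to a hexa-1,3,5-triene whose middle double bond is cis along the chain. In the triene that forms, the chain runs cis through the middle double bond, so the two other groups on that bond, one of them a methyl group, stand cis to each other; whether the bond is labelled E or Z depends only on the priority ranks of its groups.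

The saddle point of this step and the minima on both sides are optimised at B3LYP-D3(BJ)/def2-SVP in the gas phase, and every other level we use is a single point on those same structures. How high is the barrier at the geometry's own level? And what does each of the other levels make of it? The setting, unless another is named: electronic energy, B3LYP-D3(BJ)/def2-SVP, the gas phase; a barrier is measured from the reactant at its lowest located minimum.

We hold the structures still and begin with the shifts, taking the level that shares its basis set with the geometry's own level. In electronic energy in the gas phase, the change from B3LYP-D3(BJ)/def2-SVP to PBE0-D3(BJ)/def2-SVP//B3LYP-D3(BJ)/def2-SVP raises the barrier, counted from the reactant at its lowest located minimum, by 8.9 kcal/mol. Next come the two levels that share a basis set with each other. For the first of these, in electronic energy in the gas phase, the change from B3LYP-D3(BJ)/def2-SVP to M06-2X/def2-TZVP//B3LYP-D3(BJ)/def2-SVP raises the barrier, counted from the reactant at its lowest located minimum, by 14.2 kcal/mol. For the second, in electronic energy in the gas phase, the change from B3LYP-D3(BJ)/def2-SVP to ωB97X-D/def2-TZVP//B3LYP-D3(BJ)/def2-SVP raises the barrier, counted from the reactant at its lowest located minimum, by 16.4 kcal/mol.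

Those are the shifts. What are the barriers themselves, in the same order of levels? The calculation gives a 22.6 kcal/mol barrier above the reactant at its lowest located minimum, in electronic energy at B3LYP-D3(BJ)/def2-SVP in the gas phase. Turning to the single points, we have a 31.5 kcal/mol barrier above the reactant at its lowest located minimum, in electronic energy at PBE0-D3(BJ)/def2-SVP//B3LYP-D3(BJ)/def2-SVP in the gas phase. The next one carries a 36.8 kcal/mol barrier above the reactant at its lowest located minimum, in electronic energy at M06-2X/def2-TZVP//B3LYP-D3(BJ)/def2-SVP in the gas phase. The closing one carries a 39.0 kcal/mol barrier above the reactant at its lowest located minimum, in electronic energy at ωB97X-D/def2-TZVP//B3LYP-D3(BJ)/def2-SVP in the gas phase.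

Now we look at the far end of the path, with the triene and sulfur dioxide apart from each other, set against the ring. The geometry's own level has an 18.5 kcal/mol reaction energy between the separate, relaxed molecules of the two sides, in electronic energy at B3LYP-D3(BJ)/def2-SVP in the gas phase. We write beside it a 29.8 kcal/mol reaction energy between the separate, relaxed molecules of the two sides, in electronic energy at PBE0-D3(BJ)/def2-SVP//B3LYP-D3(BJ)/def2-SVP in the gas phase. Under that goes a 25.5 kcal/mol reaction energy between the separate, relaxed molecules of the two sides, in electronic energy at M06-2X/def2-TZVP//B3LYP-D3(BJ)/def2-SVP in the gas phase. The board ends with a 25.4 kcal/mol reaction energy between the separate, relaxed molecules of the two sides, in electronic energy at ωB97X-D/def2-TZVP//B3LYP-D3(BJ)/def2-SVP in the gas phase.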